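`O=[N+]([O-])c1ccc([C:1]#[N+:6][N-:2][CH:5]=[CH2:8])cc1`

The bonds to be made and reshaped, C1-C8, N2-C5, C5-C8 and C1-N6, stand in the labelled reaction `O=[N+]([O-])c1ccc([C:1]#[N+:6][N-:2][CH:5]=[CH2:8])cc1>>O=[N+]([O-])c1ccc([C:1]2=[N:6][N:2]=[CH:5][CH2:8]2)cc1`. The step drawn here, read from left to right, is a 1,5-electrocyclisation of an N-vinyl nitrile imine. The reactant is an open chain. A para-nitrophenyl ring sits on C1, a triple bond joins C1 to N6, and a single bond joins N6 to N2. Another single bond joins N2 to the vinyl carbon C5, and a double bond joins C5 to the terminal carbon C8. N6 bears a formal positive charge and N2 a formal negative charge. C1 carries no hydrogen, C5 carries one and C8 carries two. The product is a five-membered ring made of C1, N6, N2, C5 and C8, and this ring bears no formal charge. The one new bond is C1-C8, a single bond between the two ends of the chain. C5-C8 drops to a single bond, which leaves C8 as a methylene group between C1 and C5. N2-C5 rises to a double bond. C1-N6 drops to a double bond, and C1 now has three partners: the aryl carbon, N6 and C8. Reactant and product are isomers. The comparison is of electronic energies in the gas phase; by reaction energy is meant the difference between the reactant and the product, each at its lowest located minimum; both levels are run on one set of geometries, from B3LYP-D3(BJ)/def2-SVP. For this step the calculation gives a reaction energy of -35.4 kcal/mol at B3LYP/def2-SVP and of -37.5 kcal/mol at B3LYP-D3(BJ)/def2-SVP; that is a shift of -2.1 kcal/mol. Over 133 counted steps of this class, the median shift is -1.5 kcal/mol and eight of ten fall between -2.1 kcal/mol and -0.7 kcal/mol; among those counted, this step lies at the lower end of that span. Given a further step of the class, the reaction energy at B3LYP-D3(BJ)/def2-SVP is estimated as the one at B3LYP/def2-SVP less 1.5 kcal/mol, give or take 0.8 kcal/mol (how far that span reaches from its median); what the margin covers is the shift's spread among the counted steps, not the error of either level. For this step the rule yields -35.4 kcal/mol less 1.5 kcal/mol, that is -36.9 kcal/mol, against -37.5 kcal/mol at B3LYP-D3(BJ)/def2-SVP, 0.6 kcal/mol away, inside the margin. With the geometries unchanged, a better level, ωB97M-V/def2-TZVP, gives this step a reaction energy of -50.7 kcal/mol.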